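`c1cc[c:6]([O:9]/[CH:1]=[N:5]/C2CC2)cc1>>c1cc[c:6]([N:5](C2CC2)[CH:1]=[O:9])cc1`

`Fc1ccccc1/[N:5]=[CH:1]/[O:9][c:6]1ccccc1>>Fc1ccccc1[N:5]([CH:1]=[O:9])[c:6]1ccccc1`

Each of the two reactions drawn here, read from left to right, is a Chapman rearrangement.

The one change between the two structures is the group on N5: cyclopropyl in the cyclopropyl member, 2-fluorophenyl in the 2-fluorophenyl member. Everything else in the drawings is shared. Each reactant is an imidate built around C1, a carbon that carries one hydrogen, a single bond to O9 and a double bond to N5. O9 is also bonded to C6, a ring carbon of an unsubstituted phenyl group. In both reactions that phenyl group passes from oxygen to nitrogen: C6-N5 forms and C6-O9 breaks. O9-C1 rises to a double bond and C1-N5 drops to a single bond. C1 keeps its hydrogen throughout.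

N5 is the atom that takes up the new bond, so the changed group stands directly on a reacting atom. In the cyclopropyl member that group is a three-membered carbon ring, attached through one of its ring carbons. In the 2-fluorophenyl member it is a benzene ring attached through one ring carbon, with the fluorine on the neighbouring ring carbon.

Each product is a formamide. C1 is now the formyl carbon and O9 its carbonyl oxygen, and the nitrogen carries three groups: the formyl group, the phenyl group and the cyclopropyl or 2-fluorophenyl group.

Two barriers that lie 1.0 kcal/mol or less apart count as too close to call; all barriers here are electronic energies from one level, B3LYP-D3(BJ)/def2-SVP; both members' barriers are counted from the reactant at its lowest located minimum; both media use one set of geometries, optimised in the gas phase.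

In the gas phase the calculation gives 46.5 kcal/mol for the cyclopropyl member and 43.1 kcal/mol for the 2-fluorophenyl member: the two lie 3.4 kcal/mol apart, and the 2-fluorophenyl member has the lower barrier.

In a conductor-like polarizable continuum model of acetonitrile one finds a barrier of 44.0 kcal/mol for the cyclopropyl member and of 42.5 kcal/mol for the 2-fluorophenyl member: the 2-fluorophenyl member has the lower barrier, by 1.5 kcal/mol.

The barriers move by -2.5 kcal/mol for the cyclopropyl member and by -0.6 kcal/mol for the 2-fluorophenyl member between the gas phase and the conductor-like model of acetonitrile: the gap (the 2-fluorophenyl member's barrier less the cyclopropyl member's) goes from -3.4 kcal/mol to -1.5 kcal/mol and so moves by 1.9 kcal/mol.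

With 178 pairs of 132 reactions of this class counted, the same change of medium moves a barrier by 2.1 kcal/mol in the median and a pair's gap by 0.7 kcal/mol, sizes without sign; eight of ten gaps move by 1.6 kcal/mol or less; 99 of the pairs have a gap that is called in the gas phase: in the conductor-like model of acetonitrile the order is kept in 77 of these, turned round in none and too close to call in 22; this pair is among those counted.

With a further pair of the class in view, carry the gap over from the gas phase to the conductor-like model of acetonitrile unchanged and allow 1.6 kcal/mol, which covers eight cases of ten; a single barrier is another matter: its median move, 2.1 kcal/mol, is at least twice the gap's, 0.7 kcal/mol; what is counted is what the change of medium does to a pair's gap, not the error of the continuum model.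

With 1.9 kcal/mol, the move of this pair's gap lies beyond the allowance of 1.6 kcal/mol; the 2-fluorophenyl member has the lower barrier in the gas phase and in the conductor-like model of acetonitrile alike: the order holds.

How often such an estimate holds was counted on some computed cases of the class; for further cases it may hold less often.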